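I begin with what the forecaster could see. It had the structures, the bonds that change, the level and the medium. It had no number from the calculation. I take the same view and look at the drawing: `CC(C)C[C@:2]1(C(F)(F)F)[CH2:3][C:9](=O)[O:8]1>>CC(C)C[C:2](C(F)(F)F)=[O:8].O=[C:9]=[CH2:3]`.

The lactone ring has four atoms. I walk around it: C2 to C3, C3 to C9, C9 to O8, O8 back to C2. C2 carries the trifluoromethyl group and an isobutyl chain. C3 is a methylene carbon between C2 and C9. C9 carries the carbonyl oxygen of the lactone. Two molecules stand on the right. C3-C2 breaks. O8-C9 breaks. C3-C9 rises to a double bond in the ketene. C2-O8 rises to a double bond in the ketone.

As drawn, from left to right, this step is a [2+2] cycloreversion of a beta-lactone to a ketene and a carbonyl compound.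

I follow the forecaster now. It reasoned that the two ring bonds would stretch unequally. It argued that stretching C3-C2 would put partial positive charge on C2. O8 should steady that charge. It expected the negative character on C3 to spread into the carbonyl at C9. Stretching O8-C9 instead would give an acylium-like C9 and an alkoxide on O8, and the forecaster judged that worse. The forecaster concluded that C3-C2 would be the more broken bond at the transition state.

Then it turned to the energy of the two ends. It reasoned that the trifluoromethyl group would work against cationic character on C2. It expected the same group to destabilize the ketone. The forecaster judged ketene a high-energy fragment. It inferred that the whole step would be strongly uphill. A step of that kind should have a transition state resembling the products, with both ring bonds extended. The forecaster concluded that the transition state would be late. It guessed one figure for the barrier and one length for each breaking bond.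

Now I go to the calculation. The level is ωB97M-V/def2-TZVP//B3LYP-D3(BJ)/def2-SVP in the gas phase and the energies are given in electronic energy, unless something else is named; a barrier is counted from the reactant at its lowest located minimum. I fix the two ends of the step first. Between them stands a reaction energy of 32.0 kcal/mol in electronic energy between the separate, relaxed molecules of the two sides at ωB97M-V/def2-TZVP//B3LYP-D3(BJ)/def2-SVP in the gas phase.

Next comes the saddle point. What kind of path leads to it? The path runs in one stage, through a structure with a single imaginary frequency of 577i cm-1. I look at how that motion is shared out. C3-C2 makes up 47% of the stretching of the two breaking bonds in the imaginary mode, and O8-C9 makes up 53% of the stretching of the two breaking bonds in the imaginary mode.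

What does the climb to that saddle point come to? With the saddle point and the minima on both sides kept as optimised at B3LYP-D3(BJ)/def2-SVP, the barrier in electronic energy above the reactant at its lowest located minimum in the gas phase comes to 54.0 kcal/mol at B3LYP-D3(BJ)/def2-SVP, 54.5 kcal/mol at B3LYP/6-31G(d), 57.5 kcal/mol at M06-2X/def2-TZVP, 59.4 kcal/mol at ωB97X-D/6-311+G(d,p) and 57.5 kcal/mol at ωB97M-V/def2-TZVP. The blind forecast of 58.0 kcal/mol for the barrier in electronic energy above the reactant at its lowest located minimum at ωB97M-V/def2-TZVP//B3LYP-D3(BJ)/def2-SVP in the gas phase was 0.5 kcal/mol too high, which counts as a hit.

I move on to the geometry, one ring bond at a time. How far has the carbon-carbon bond stretched? The ring starts with C3-C2 measuring 1.54 Å at the reactant end of the path. The optimised saddle point has C3-C2 measuring 2.11 Å at the transition state. The forecast of 2.25 Å for C3-C2 was 0.14 Å too long, which counts as a hit.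

The carbon-oxygen ring bond is next. Its starting point is O8-C9 measuring 1.38 Å at the reactant end of the path. The saddle point then has O8-C9 measuring 1.96 Å at the transition state. The forecast of 1.80 Å for O8-C9 was 0.16 Å too short.

Lengths are done. I want the bond orders now. Charges are IAO charges and bond orders are Wiberg bond orders in the IAO basis, at B3LYP-D3(BJ)/def2-SVP. The saddle point carries C3-C2 with a bond order of 0.40 at the transition state and O8-C9 with a bond order of 0.31. The bond order of C3-C2 at the transition state, 0.40, is larger than that of O8-C9, 0.31. By this measure, the forecast that C3-C2 would be the more broken bond does not hold. The two remaining bonds of the list stand there as well, with C3-C9 with a bond order of 1.34 at the transition state and C2-O8 with a bond order of 1.40.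

One question remains: where on the path does this saddle point lie? C3-C2 stands at 60% of its change in bond order. O8-C9 stands at 70% of its change in bond order. On average the two breaking bonds stand at 65% of their change in bond order, and the blind forecast that the transition state would be late holds: the transition state is late.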